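Exam question: in the hydrogen shift `COC1C[N:5](C)[CH2:7]1>>CO[C@@H]1C[NH+:5](C)[CH-:7]1`, is it the ring carbon that gives up its hydrogen, the hydrogen itself or the ring nitrogen whose charge changes most toward the negative on the way to the transition state?

Answer. The reactant `COC1C[N:5](C)[CH2:7]1` is a four-membered ring of three carbons and one nitrogen, with a methyl group on the nitrogen and a methoxy group on the carbon opposite it. N5-H7 forms and C7-H7 breaks.

In e, and in the order reactant end of the path, transition state, product end, the named atoms bear these IAO charges, at B3LYP-D3(BJ)/def2-SVP: C7 -0.16, -0.41, -0.50; H7 0.12, 0.30, 0.27; N5 -0.25, -0.23, -0.07.

C7 is the ring carbon between the nitrogen and the carbon that bears the methoxy group, and among the named atoms C7 has become more negative by 0.25 e on the way to the transition state, more than any other. H7 is the hydrogen that passes from this carbon to the neighbouring nitrogen, and among the named atoms H7 has become more positive by 0.18 e on the way to the transition state, more than any other. By the transition state the larger part of the shift in charge on the named atoms has taken place.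

Bond by bond, the Wiberg order (IAO basis, at B3LYP-D3(BJ)/def2-SVP) at the reactant end of the path, the transition state, the product end: N5-H7 0.01, 0.54, 0.89; C7-H7 0.95, 0.34, 0.01.

N5-H7 and C7-H7 share the hydrogen H7, and the carbon and the nitrogen at their other ends are direct neighbours in the ring; none of the bonds that form or break is clearly ahead at the transition state: each has gone through 60% to 65% of its change in bond order. A synchronicity of 1 would mean that the bonds that form or break (N5-H7 and C7-H7) have all gone through the same share of their change in bond order at the transition state; it is 0.96.

In the product `CO[C@@H]1C[NH+:5](C)[CH-:7]1` the nitrogen that holds the hydrogen is drawn with a positive formal charge and the ring carbon beside it with a negative one. For the passage of H7 from C7 to N5 the calculation gives a barrier in electronic energy above the minimum at the reactant end of the path at ωB97M-V/def2-TZVP//B3LYP-D3(BJ)/def2-SVP in the gas phase that comes to 75.1 kcal/mol.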